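How high is the barrier for this ring to lose carbon dioxide, and what does that number count from?

Let us begin with the drawing: `O=[c:9]1[o:3][c:6](-c2ccc(-c3ccncc3)s2)[n:7][s:4]1>>O=[C:9]=[O:3].c1cc(-c2ccc([C:6]#[N+:7][S-:4])s2)ccn1`. The five-membered ring holds O3, C6, N7, S4 and C9. C9 carries the carbonyl oxygen and is bonded to both O3 and S4. C6 is bonded to O3 and N7, and it carries a thiophene ring, which in turn carries a pyridine ring. Two bonds break, C6-O3 and S4-C9. C9-O3 rises to a double bond in the carbon dioxide, and C6-N7 rises to a triple bond, while C6, N7 and S4 remain on the thiophene ring.

The step drawn here, read from left to right, is a loss of carbon dioxide from a 1,3,4-oxathiazol-2-one to a nitrile sulfide.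

What might one foresee from these structures alone? The forecaster reasoned that carbon dioxide would be an extremely stable product. It thought the other product would offset that gain as a high-energy dipole with separated charges and a weak nitrogen-sulfur bond. The forecaster concluded that the products would end up above the ring. It reasoned that the ring would have to surrender its stabilisation before the release of carbon dioxide paid back. The forecaster judged that the thienyl group on C6 would lower the cost of breaking C6-O3 only a little.

Now for numbers: unless something else is named, an energy here is an electronic energy at ωB97M-V/def2-TZVP on geometries from B3LYP-D3(BJ)/def2-SVP in the gas phase, and a barrier is counted from the reactant at its lowest located minimum. The saddle point of the step stands at a barrier in electronic energy above the reactant at its lowest located minimum at ωB97M-V/def2-TZVP//B3LYP-D3(BJ)/def2-SVP in the gas phase that comes to 42.6 kcal/mol. The blind forecast of 33.0 kcal/mol for the barrier in electronic energy above the reactant at its lowest located minimum at ωB97M-V/def2-TZVP//B3LYP-D3(BJ)/def2-SVP in the gas phase lies 9.6 kcal/mol under the calculated value.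

Your second question concerns the zero of the count. The minimum at the reactant end of the path is a starting point of its own. The calculation assigns the step a barrier in electronic energy above the minimum at the reactant end of the path at ωB97M-V/def2-TZVP//B3LYP-D3(BJ)/def2-SVP in the gas phase that comes to 42.6 kcal/mol.

What does the choice of method do to the figure? Keeping the structures of the saddle point and of the minima on both sides as B3LYP-D3(BJ)/def2-SVP gave them, the barrier in electronic energy above the reactant at its lowest located minimum in the gas phase is 34.2 kcal/mol at B3LYP-D3(BJ)/def2-SVP, 39.0 kcal/mol at M06-2X/6-311+G(d,p), 41.9 kcal/mol at ωB97X-D/def2-TZVP and 42.6 kcal/mol at ωB97M-V/def2-TZVP. Take one method at a time: in electronic energy in the gas phase, the change from B3LYP-D3(BJ)/def2-SVP to M06-2X/6-311+G(d,p)//B3LYP-D3(BJ)/def2-SVP raises the barrier, counted from the reactant at its lowest located minimum, by 4.8 kcal/mol. Likewise, in electronic energy in the gas phase, the change from B3LYP-D3(BJ)/def2-SVP to ωB97X-D/def2-TZVP//B3LYP-D3(BJ)/def2-SVP raises the barrier, counted from the reactant at its lowest located minimum, by 7.7 kcal/mol.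

Where does the step lead? The step has a reaction energy in electronic energy between the minima at the two ends of the path at ωB97M-V/def2-TZVP//B3LYP-D3(BJ)/def2-SVP in the gas phase that comes to 18.2 kcal/mol. It also has a reaction energy in electronic energy between the minima at the two ends of the path at B3LYP-D3(BJ)/def2-SVP in the gas phase that comes to 7.7 kcal/mol. The products show a reaction energy in electronic energy between the separate, relaxed molecules of the two sides at ωB97M-V/def2-TZVP//B3LYP-D3(BJ)/def2-SVP in the gas phase that comes to 22.4 kcal/mol. The blind forecast of 6.0 kcal/mol for the reaction energy in electronic energy between the separate, relaxed molecules of the two sides at ωB97M-V/def2-TZVP//B3LYP-D3(BJ)/def2-SVP in the gas phase lies 16.4 kcal/mol under the calculated value.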